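Look at what sits on the reacting atoms in `C[Si:6](C)(C)[O:7]/[CH:9]=[CH:8]\[C:5](CC#N)=[O:1]>>C[Si:6](C)(C)[O:1]/[C:5](CC#N)=[CH:8]\[CH:9]=[O:7]`: you find three methyl groups on Si6, and on C5 a methylene group that ends in the cyano group. As drawn, from left to right, this step is a 1,5-shift of a silyl group between the two oxygens of a silyl enol ether of a 1,3-dicarbonyl compound. What do you have in the reactant, `C[Si:6](C)(C)[O:7]/[CH:9]=[CH:8]\[C:5](=[O:1])CC#N`? Si6 is bonded to O7, and O7 to C9. C9 bears one hydrogen and is joined by a double bond to C8, which also bears one hydrogen and is bonded to C5. C5 is a ketone carbon, joined to O1 by a double bond. As drawn, O7 and C5 stand on the same side of the C8-C9 double bond. So O7 carries the silyl group, and O1 carries nothing beyond C5.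

Which bonds must change? Start at silicon: the O1-Si6 bond forms and the O7-Si6 bond breaks. Now follow the chain O1, C5, C8, C9, O7, and you see that each of its four bonds changes its order. C5-C8 rises to a double bond, and C9-O7 rises to a double bond. O1-C5 drops to a single bond, and C8-C9 drops to a single bond. The three methyl groups on Si6 stay in place, and so do the methylene and cyano groups on C5.

What is new in the product, `C[Si:6](C)(C)[O:1]/[C:5](=[CH:8]\[CH:9]=[O:7])CC#N`? O1 now bears the silyl group, C5 is an alkene carbon, and C9 is an aldehyde carbon that still has its one hydrogen. As drawn, O1 and C9 stand on the same side of the C5-C8 double bond.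

Electronic energies in the gas phase, barriers from the reactant at its lowest located minimum; both levels on geometries from B3LYP-D3(BJ)/def2-SVP. Between M06-2X/def2-TZVP and ωB97M-V/def2-TZVP this step's barrier moves by -1.8 kcal/mol: from 16.8 kcal/mol to 15.0 kcal/mol. Of its class 96 steps are computed alike: for them that move has a median of -1.3 kcal/mol, and eight of ten lie between -1.8 kcal/mol and -0.6 kcal/mol: this step lies at the lower edge of that span. For a next step of this class computed alike: add the class's median to the barrier at M06-2X/def2-TZVP and allow for 0.7 kcal/mol: in eight of ten or more of these steps the sum lay that near the barrier at ωB97M-V/def2-TZVP. For this step the sum is 15.5 kcal/mol and the barrier at ωB97M-V/def2-TZVP 15.0 kcal/mol: 0.5 kcal/mol apart, within the allowance; without the median added the miss is 1.8 kcal/mol; this step is itself among the 96 steps counted.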